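`COC[N:6]=[N+:2]=[N-:3].C[C:1](C(=O)C(F)(F)F)=[CH2:9]`

The bonds at stake are N6-C9 and N3-C1, both to be made, and N6-N2 and C9-C1, both drawn double on the left and both to be broken down to single bonds, in `COC[N:6]=[N+:2]=[N-:3].C[C:1](C(=O)C(F)(F)F)=[CH2:9]>>COC[N:6]1[N:2]=[N:3][C@:1](C)(C(=O)C(F)(F)F)[CH2:9]1`. As drawn, from left to right, this step is a 1,3-dipolar cycloaddition of an azide to an alkene. On the left stand two molecules. The azide `COC[N:6]=[N+:2]=[N-:3]` carries a methoxymethyl group on N6, and its chain of three nitrogens runs from N6 through N2 to N3, with a formal plus charge on N2 and a formal minus charge on N3. The alkene `[CH2:9]=[C:1](C)C(=O)C(F)(F)F` has a methylene end, C9, with two hydrogens on it. Its other end, C1, bears a methyl group and a carbonyl group, and the carbonyl carbon in turn carries a trifluoromethyl group. On the right stands one molecule, `COC[N:6]1[CH2:9][C@@:1](C)(C(=O)C(F)(F)F)[N:3]=[N:2]1`, with a ring of five atoms, three nitrogens and two carbons. Going round the ring from N6, one meets N2, N3, C1 and C9, and then N6 again. The formal charges on N2 and N3 are gone in the product. N6 is now bonded to three atoms: N2, C9 and the carbon of the methoxymethyl group. The methylene end, C9, sits on the nitrogen with the methoxymethyl group, and C1 sits on the end nitrogen, N3. C1 now holds four different groups, namely N3, C9, the methyl group and the carbonyl group, and it is drawn with one defined configuration. The energies are electronic, in the gas phase; both levels are run on one set of geometries, from B3LYP-D3(BJ)/def2-SVP; reaction energies are differences between the separate, relaxed molecules of the two sides. At B3LYP-D3(BJ)/def2-SVP this step's reaction energy is -26.4 kcal/mol; at ωB97M-V/def2-TZVP it is -28.7 kcal/mol; that is a shift of -2.3 kcal/mol. Among the 636 steps counted for this class, the median shift is -2.8 kcal/mol, with eight of ten between -3.9 kcal/mol and -1.6 kcal/mol; this step is among those counted and lies inside that span. Given a further step of the class, its reaction energy at B3LYP-D3(BJ)/def2-SVP less 2.8 kcal/mol stands for the one at ωB97M-V/def2-TZVP, give or take 1.2 kcal/mol, as far as that span reaches from the median; what the margin covers is the shift's spread among the counted steps, not the error of either level. On this step: -26.4 kcal/mol less 2.8 kcal/mol gives -29.2 kcal/mol, against -28.7 kcal/mol at ωB97M-V/def2-TZVP, 0.5 kcal/mol away, inside the margin.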